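`C[C@:11]12[CH:1]=[CH:10][C@H:9]([O:7][C:2]1=O)[C:5](c1cccs1)=[CH:6]2`

A: C11 carries a methyl group and is bonded to C1, C6 and the carbonyl carbon C2. C9 carries one hydrogen and the ring oxygen O7, and its neighbour C5 carries the thienyl group. O7 and C2 form the lactone bridge between C9 and C11.

B: And the step as drawn?

A: It runs `C[C@:11]12[CH:1]=[CH:10][C@H:9]([O:7][C:2]1=O)[C:5](c1cccs1)=[CH:6]2>>C[c:11]1[cH:1][cH:10][cH:9][c:5](-c2cccs2)[cH:6]1.O=[C:2]=[O:7]`. As drawn, from left to right, this step is a retro-Diels-Alder loss of carbon dioxide from the bicyclic adduct of a 2-pyrone and an alkyne.

B: Which bonds go?

A: Two bonds break, C11-C2 and C9-O7. The bridge leaves as carbon dioxide, and what stays is a six-membered carbon ring with the methyl and thienyl groups on it.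

B: What would one expect from these structures?

A: The forecaster reasoned that the step should be strongly downhill, with carbon dioxide leaving and a toluene-type ring forming. It concluded that the transition state should come early.

B: And the two breaking bonds?

A: The forecaster reasoned that C11 could bear developing electron deficiency as a doubly allylic tertiary center with a methyl group. The forecaster thought that C9-O7 would resist stretching until C11-C2 had loosened, since the lactone oxygen would already be conjugated with the carbonyl. It expected C11-C2 to lengthen ahead of C9-O7. It expected both bonds to break through one transition state with no intermediate, so the path should run in one stage.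

B: And the height of the barrier?

A: The forecaster judged that such a loss of carbon dioxide would need heating. It reasoned that the gain from the new ring would lower the barrier.

B: On what footing do we read the calculation?

A: Unless something else is named, an energy here is an electronic energy at B3LYP-D3(BJ)/def2-SVP in the gas phase, and a barrier is counted from the minimum at the reactant end of the path. Bond orders are Wiberg bond orders in the IAO basis.

B: Then take C11-C2 and C9-O7 along the path.

A: For these two bonds, at 27% of the stretch of the path in which the bonds change the electronic energy at B3LYP-D3(BJ)/def2-SVP in the gas phase is 14.6 kcal/mol above the minimum at the reactant end of the path, with C11-C2 at 1.72 Å (bond order 0.70), C9-O7 at 1.83 Å (0.58).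

B: Where does the transition state lie?

A: The transition state lies at 35% of the stretch of the path in which the bonds change. The blind forecast that the transition state would be early holds: judged by how far the bond changes have come, the transition state is early.

B: Do C11-C2 and C9-O7 change together or one after the other?

A: C9-O7 is further along than C11-C2 at the transition state. C9-O7 reaches half of its change at 36% of the stretch of the path in which the bonds change, and C11-C2 reaches half of its change at 48% of that stretch. Concerning the sequence, the blind forecast that C11-C2 would change before C9-O7 along the path is one that the numbers lean against: they put C9-O7 ahead, though not by enough on every measure for a firm call.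

B: And the shape of the path?

A: The forecast that the path would run in one stage holds: along the path the bonds change in one stage.

B: How high is the barrier?

A: The calculation gives a 20.4 kcal/mol barrier in electronic energy above the minimum at the reactant end of the path at ωB97M-V/def2-TZVP//B3LYP-D3(BJ)/def2-SVP in the gas phase. The path itself has a 15.6 kcal/mol barrier in electronic energy above the minimum at the reactant end of the path at B3LYP-D3(BJ)/def2-SVP in the gas phase. The blind forecast of 27.0 kcal/mol for the barrier in electronic energy above the minimum at the reactant end of the path at B3LYP-D3(BJ)/def2-SVP in the gas phase lies 11.4 kcal/mol over the calculated value.

B: Where do C11-C2 and C9-O7 stand at the close of the stretch?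

A: Looking at those two bonds again, at 99% of the stretch of the path in which the bonds change the electronic energy at B3LYP-D3(BJ)/def2-SVP in the gas phase is 24.7 kcal/mol below the minimum at the reactant end of the path, with C11-C2 at 2.40 Å (bond order 0.07), C9-O7 at 2.37 Å (0.02). At 99% of that stretch the path is not yet at its end: the energy there lies 26.5 kcal/mol above the minimum at the product end of the path. For the step as drawn, the optimised structures have a reaction energy of -51.2 kcal/mol in electronic energy between the minima at the two ends of the path at B3LYP-D3(BJ)/def2-SVP in the gas phase.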